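The question is which bonds change in the step `[H]/N=[C:8]([CH:1]=O)/[CH:5]=[N:7]/N>>N=[C:8]=[CH:5][N:7](N)[CH:1]=O`, and what barrier two kinds of calculation give for it. The bond C1-N7 has to be made and the bond C8-C1 has to be broken; in the same step C8-C5 rises to a double bond and C5-N7 drops to a single bond. The steps of its class are taken from two public data sets and computed anew: those in which the same pattern of bonds between the same elements forms, breaks and changes in order.

The reactant is an open chain with no ring. Its centre is C8, a carbon with three neighbours: the nitrogen of a terminal imine, to which it is doubly bonded and which carries one hydrogen; the formyl carbon C1; and C5. C1 bears one hydrogen and a double bond to oxygen. C5 bears one hydrogen and a double bond to N7, and N7 carries an amino group, so this end of the chain is a hydrazone. The group that shifts is the formyl group, from C8 to N7, with C1 keeping its hydrogen and its oxygen. At the saddle point the reacting atoms C1, C8, C5 and N7 form a ring of four atoms. The imine nitrogen stays doubly bonded to C8, the amino group stays on N7, and no hydrogen changes its atom. The product is a ketenimine: C8 bears two double bonds and no third neighbour, and N7, now a formamide nitrogen, bears the formyl group, the amino group and C5.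

On geometries from B3LYP-D3(BJ)/def2-SVP throughout: electronic energies in the gas phase, with barriers from the minimum at the reactant end of the path. Between M06-2X/def2-TZVP and ωB97M-V/def2-TZVP this step's barrier moves by +0.2 kcal/mol: from 60.1 kcal/mol to 60.3 kcal/mol. Among the 282 steps of its class computed alike the median move is -0.1 kcal/mol; between -0.8 kcal/mol and +1.0 kcal/mol lie eight of ten: this step lies inside that span. The class's median move, -0.1 kcal/mol, is small: what counts on a next step of this class computed alike is the allowance: the barrier at M06-2X/def2-TZVP with the median added came within 1.1 kcal/mol of the barrier at ωB97M-V/def2-TZVP in eight of ten or more of these steps. For this step the sum is 60.0 kcal/mol and the barrier at ωB97M-V/def2-TZVP 60.3 kcal/mol: 0.3 kcal/mol apart, within the allowance; with nothing added the two barriers lie 0.2 kcal/mol apart; this step is one of the 282 steps counted.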